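Student: If both hydrogens on the ring methylene carbon of `[H]/N=C1/C=C[CH2:9][O:5]1` leave as dihydrogen, how high is the barrier, and what does the transition state look like?

Tutor: Let us take it the way somebody would who has only the drawings. The forecaster thought at once of an elimination in which both hydrogens depart from one and the same carbon. It reasoned that C9 would then take on the character of a carbene centre on the way. The forecaster argued that the ring oxygen next to C9 should hand a lone pair into the emptying orbital on that carbon, and that the neighbouring ring double bond should help in the same way. In the forecaster's view these aids could not pay for two carbon-hydrogen bonds given up against one new bond between the hydrogens. The forecaster also assumed that a cumulated fragment forced into a small ring would cost extra energy. From this it expected a transition state that comes late and looks like the products. For the barrier, the forecaster judged that eliminations of this kind should lie near the top of what one molecule can do alone. It thought that the conjugation would take something off and that the ring would put something back on. For the geometry, the forecaster pictured one hydrogen largely detached and moving toward the other, and it expected the bond between the two hydrogens to be close to complete. It guessed a stretched C9-H9a and a short H9a-H9b on those grounds.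

Now the structures themselves, written with labels: `[H]/N=C1/C=C[CH2:9][O:5]1>>[H][H].[NH-]C1=CC=[C:9]=[O+:5]1`. The reactant is a five-membered ring that holds O5 and C9 side by side, with an imine group outside the ring. C9 carries H9a and H9b. As drawn, C9-H9a breaks, C9-H9b breaks, and H9a-H9b forms. The drawn product also shows C9-O5 as it rises to a double bond, as do both carbon-carbon single bonds of the ring, while the imine double bond and the original ring double bond drop to single bonds, with a positive formal charge on O5 and a negative one on the nitrogen.

What does the starting geometry look like? The optimised reactant has C9-H9a at 1.11 Å at the reactant end of the path and C9-H9b at 1.11 Å. At the saddle point C9, H9a and H9b make up a three-membered ring, and C9-O5 lies outside it. The vibrational analysis there yields a single imaginary frequency of 618i cm-1. Take the new bond between the hydrogens: the computed structure shows H9a-H9b at 0.89 Å at the transition state, to be set beside H9a-H9b at 0.76 Å at the product end of the path. On that distance, the blind forecast of 1.00 Å for H9a-H9b at the transition state was 0.11 Å too long, which counts as a hit. Next comes the carbon-hydrogen pair. The geometry has C9-H9a at 1.40 Å. The forecast of 1.55 Å for C9-H9a was 0.15 Å too long, which counts as a hit. For the two carbon-hydrogen distances side by side, C9-H9a at the transition state, 1.40 Å, is shorter than C9-H9b, 2.05 Å.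

How far have the bonds come? A word on terms: by bond order is meant the Wiberg bond order in the IAO basis, by charge the IAO charge, at B3LYP-D3(BJ)/def2-SVP. In the calculation H9a-H9b has made 56% of its change in bond order at the transition state, and C9-H9a has made 56% of its change in bond order. For the other hydrogen, C9-H9b has made 70% of its change in bond order. The oxygen neighbour appears as C9-O5 with a bond order of 1.22. Over the whole set, on average the three forming and breaking bonds stand at 61% of their change in bond order. Regarding where the saddle point sits, the blind forecast that the transition state would be late holds: the saddle point is late.

That leaves your question about the height. The convention comes once: the level is ωB97M-V/def2-TZVP//B3LYP-D3(BJ)/def2-SVP in the gas phase and the energies are given in electronic energy, unless something else is named; a barrier is counted from the minimum at the reactant end of the path. The products with their dihydrogen lie at a reaction energy of 81.2 kcal/mol in electronic energy between the minima at the two ends of the path at ωB97M-V/def2-TZVP//B3LYP-D3(BJ)/def2-SVP in the gas phase. The climb to the saddle point comes out as a 93.6 kcal/mol barrier in electronic energy above the minimum at the reactant end of the path at ωB97M-V/def2-TZVP//B3LYP-D3(BJ)/def2-SVP in the gas phase. As to that height, the blind forecast of 95.0 kcal/mol for the barrier in electronic energy above the minimum at the reactant end of the path at ωB97M-V/def2-TZVP//B3LYP-D3(BJ)/def2-SVP in the gas phase was 1.4 kcal/mol too high, which counts as a hit.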